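The drawn reaction is `n1(c(nc2c(N)ncnc21)[C:2]#[CH:3])[C@H]1[C@@H]([C@H](O)[C@H](O1)CO)O.C1CCCC([N:8]=[N+:7]=[N-:6])C1>>C1CC([n:8]2[n:7][n:6][cH:3][c:2]2-c2n(c3ncnc(c3n2)N)[C@@H]2O[C@H](CO)[C@@H](O)[C@H]2O)CCC1`. On the left, the substrate ends in a carbon-carbon triple bond: C3 bears a hydrogen, and C2 is bonded to the fused ring system, which also carries an amino group and a sugar ring. In the cyclohexyl azide, N8 is bonded to the cyclohexane ring, N7 is the central nitrogen and N6 is the terminal one. Two bonds form between the reactants: C3-N6 and C2-N8. The product holds a new five-membered ring with three adjacent nitrogens. In that ring the cyclohexyl group sits on N8, next to C2, which bears the fused ring system.

Read left to right, the step is a cycloaddition of an azide to a terminal alkyne that gives the 1,5-triazole.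

The forecaster was given the drawings, the bonds that change, the method and the questions, but no number. The forecaster reasoned that the linear azide would have to bend strongly before orbital overlap paid off. It reasoned that the alkyne would have to bend away from linearity as well. The forecaster thought the electron-withdrawing ring on C2 would lower the barrier slightly compared with a simple alkyl alkyne. The forecaster expected the cyclohexyl group on N8 to offset some of that gain as it neared the carbon carrying the ring system. For the geometry, the forecaster judged that the terminal pair C3 and N6 would be the closer one at the transition state. The forecaster reasoned that C3 would carry only hydrogen and that N6 would carry no substituent. It argued that the electron-poor alkyne would make C3 the more electrophilic end for attack by the azide terminus. The forecaster expected C2-N8 to be the longer of the two since it would join the two substituted centres.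

Both geometries and energies stem from a neural network potential, OrbMol v2. The potential stands in for ωB97M-V/def2-TZVPD. A small network trained on related steps at the potential's target DFT level corrected geometries and energies alike. Energies need one convention here: barriers are counted from the partners' complex, as gas-phase electronic energy. The step as a whole has a reaction energy that comes to -65.8 kcal/mol between the two end minima. For the climb to the saddle point, the calculation shows an activation barrier of 24.5 kcal/mol. The blind guess of 21.0 kcal/mol for the barrier ended up 3.5 kcal/mol too low. One conformer and arrangement of the partners was followed, and a lower one may exist.

Bond orders describe the saddle point next, and GFN2-xTB provided the Wiberg bond orders and the charges. For the two new bonds, the structure shows a C3-N6 bond order of 0.34 in the transition structure and a C2-N8 bond order of 0.24. The alkyne unit shows a C3-C2 bond order of 2.49. The azide unit has an N8-N7 bond order of 1.52 and an N7-N6 bond order of 2.00.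

Distances complete the comparison. The two new ring bonds of the product appear with a C3-N6 separation of 1.35 Å in the path's last minimum and a C2-N8 distance of 1.36 Å in the path's last minimum. The saddle point itself has C3-N6 measuring 2.04 Å at the transition state. The forecast of 2.03 Å for C3-N6 came out 0.01 Å too short. For the bond between the substituted carbon and the substituted nitrogen, the same structure has C2-N8 at 2.17 Å in the transition state. The guess of 2.16 Å for C2-N8 lay 0.01 Å too short.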